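Bonds to make and break, noted for later, in `CC[S:9]Cc1cccnc1.C[C:1](=[O:4])[O:8][OH:6]>>CC[S@:9](Cc1cccnc1)=[O:6].C[C:1]([OH:4])=[O:8]`: S9-O6 forms, O6-O8 breaks, O6-H6 breaks and H6-O4 forms. Sulfur S9 of the sulfide takes on O6, the outer oxygen of the peracid. The hydrogen H6 leaves O6 and ends up on O4, the oxygen drawn double to C1 on the left. C1-O4 drops to a single bond and O8-C1 rises to a double bond, so the acid on the right carries its carbonyl at O8. The ethyl group and the six-membered ring with its nitrogen are drawn alike on both sides.

The step drawn here, read from left to right, is an oxidation of a sulfide or thiophene at sulfur by a peracid. The barrier is computed for the neutral sulfide and the neutral peracid in the gas phase, so it gives no rate, and this step alone does not show how a sulfide compares with its sulfoxide.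

The saddle point and the minima on both sides were optimised at B3LYP-D3(BJ)/def2-SVP, and every other level here is a single point on those structures. Two things are open for me. How high does the barrier come out at each level? And how far does each value stand from the one at the geometry's own level?

Convention for the energies below: the setting, unless another is named: electronic energy, B3LYP-D3(BJ)/def2-SVP, the gas phase, with a barrier measured from the separated molecules. The geometry's own level comes with a barrier that comes to 2.7 kcal/mol in electronic energy above the separated molecules at B3LYP-D3(BJ)/def2-SVP in the gas phase. The first single point carries a barrier that comes to 8.6 kcal/mol in electronic energy above the separated molecules at B3LYP/def2-SVP//B3LYP-D3(BJ)/def2-SVP in the gas phase. Turning to another basis set, the calculation has a barrier that comes to 2.8 kcal/mol in electronic energy above the separated molecules at B3LYP-D3(BJ)/6-31G(d)//B3LYP-D3(BJ)/def2-SVP in the gas phase. Back on the first basis set, another functional brings a barrier that comes to 7.2 kcal/mol in electronic energy above the separated molecules at PBE0-D3(BJ)/def2-SVP//B3LYP-D3(BJ)/def2-SVP in the gas phase. Same functional, second basis set: here the step has a barrier that comes to 8.6 kcal/mol in electronic energy above the separated molecules at PBE0-D3(BJ)/def2-TZVP//B3LYP-D3(BJ)/def2-SVP in the gas phase. A third functional, on the first basis set once more, comes with a barrier that comes to 13.7 kcal/mol in electronic energy above the separated molecules at ωB97X-D/def2-SVP//B3LYP-D3(BJ)/def2-SVP in the gas phase.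

Now the two sides of the step as separate molecules, in the same order of levels. The geometry's own level has a reaction energy that comes to -32.9 kcal/mol in electronic energy between the separate, relaxed molecules of the two sides at B3LYP-D3(BJ)/def2-SVP in the gas phase. Next comes a reaction energy that comes to -31.8 kcal/mol in electronic energy between the separate, relaxed molecules of the two sides at B3LYP/def2-SVP//B3LYP-D3(BJ)/def2-SVP in the gas phase. The other basis set brings a reaction energy that comes to -32.6 kcal/mol in electronic energy between the separate, relaxed molecules of the two sides at B3LYP-D3(BJ)/6-31G(d)//B3LYP-D3(BJ)/def2-SVP in the gas phase. With the second functional the step has a reaction energy that comes to -33.3 kcal/mol in electronic energy between the separate, relaxed molecules of the two sides at PBE0-D3(BJ)/def2-SVP//B3LYP-D3(BJ)/def2-SVP in the gas phase. Its second basis set brings a reaction energy that comes to -45.7 kcal/mol in electronic energy between the separate, relaxed molecules of the two sides at PBE0-D3(BJ)/def2-TZVP//B3LYP-D3(BJ)/def2-SVP in the gas phase. The third functional closes the row with a reaction energy that comes to -32.2 kcal/mol in electronic energy between the separate, relaxed molecules of the two sides at ωB97X-D/def2-SVP//B3LYP-D3(BJ)/def2-SVP in the gas phase.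

Back to the barrier, each level now set against the geometry's own, in that same order. To start with, going from B3LYP-D3(BJ)/def2-SVP to B3LYP/def2-SVP//B3LYP-D3(BJ)/def2-SVP, in electronic energy in the gas phase, raises the barrier, counted from the separated molecules, by 5.9 kcal/mol. On the basis set side, going from B3LYP-D3(BJ)/def2-SVP to B3LYP-D3(BJ)/6-31G(d)//B3LYP-D3(BJ)/def2-SVP, in electronic energy in the gas phase, moves the barrier, counted from the separated molecules, by 0.1 kcal/mol: the two values count as about the same. With the second functional, going from B3LYP-D3(BJ)/def2-SVP to PBE0-D3(BJ)/def2-SVP//B3LYP-D3(BJ)/def2-SVP, in electronic energy in the gas phase, raises the barrier, counted from the separated molecules, by 4.5 kcal/mol. For that functional on its second basis set, going from B3LYP-D3(BJ)/def2-SVP to PBE0-D3(BJ)/def2-TZVP//B3LYP-D3(BJ)/def2-SVP, in electronic energy in the gas phase, raises the barrier, counted from the separated molecules, by 5.9 kcal/mol. And for the third functional, going from B3LYP-D3(BJ)/def2-SVP to ωB97X-D/def2-SVP//B3LYP-D3(BJ)/def2-SVP, in electronic energy in the gas phase, raises the barrier, counted from the separated molecules, by 11.0 kcal/mol.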